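When the ring of `C[C@@:9]1(Oc2ccccc2)[CH:4]=[CH:5][C:3]1=O` opens, how far apart in energy lie the route to the E-alkene and the route to the Z-alkene? The reactant contains a four-membered ring of carbon atoms. C3 carries the carbonyl oxygen, C9 carries a methyl group and a phenoxy group, and C4 and C5, each bearing one hydrogen, are joined by the ring's double bond. C9 is bonded to C3 on one side and to C4 on the other, and C5 links C4 to C3. Toward the E-alkene the change is drawn as `C[C@@:9]1(Oc2ccccc2)[CH:4]=[CH:5][C:3]1=O>>C/[C:9](Oc1ccccc1)=[CH:4]\[CH:5]=[C:3]=O`, and toward the Z-alkene as `C[C@@:9]1(Oc2ccccc2)[CH:4]=[CH:5][C:3]1=O>>C/[C:9](Oc1ccccc1)=[CH:4]/[CH:5]=[C:3]=O`. One bond breaks, C3-C9, and the ring is gone. In the same step C4-C9 rises to a double bond, C5-C4 drops to a single bond and C3-C5 rises to a double bond. The product is an open chain of the same four carbons, in the order C9, C4, C5, C3, and C3 now has two double bonds, one to C5 and one to its oxygen, the arrangement of a ketene. The methyl group and the phenoxy group stay on C9 throughout. C9 bears two different groups and C4 bears a hydrogen and the rest of the chain, so the C4-C9 double bond can exist in two geometries, and these two geometries give the paths their names: the E-alkene `C/C(=C\C=C=O)Oc1ccccc1` and the Z-alkene `C/C(=C/C=C=O)Oc1ccccc1`. Two questions stand open. What barrier belongs to each path, and what happens along the breaking bond at each transition state?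

Energies are given in electronic energy at ωB97M-V/def2-TZVP//B3LYP-D3(BJ)/def2-SVP in the gas phase and a barrier is counted from the reactant at its lowest located minimum, unless something else is named. Across the two saddle points, from the E-alkene path to the Z-alkene path the barrier in electronic energy above the reactant at its lowest located minimum at ωB97M-V/def2-TZVP//B3LYP-D3(BJ)/def2-SVP in the gas phase goes up by 10.2 kcal/mol, from 27.0 kcal/mol to 37.2 kcal/mol. With both heights in hand, the E-alkene path is favoured over the Z-alkene path, of the paths computed.

The next matter is C3-C9: how far has this bond gone at each transition state, and what charges do C3 and C9 carry there? The bond orders are of Wiberg's kind, in the IAO basis and the charges are IAO charges, at B3LYP-D3(BJ)/def2-SVP. As for position on the path, the transition state is central in both paths. For the breaking bond and its two carbons, the two paths are about the same in the share of its change in bond order that C3-C9 has made, the charge on C3 and the charge on C9, all at the transition state. The products are the remaining place to look: they differ in the geometry at C4-C9. For these two ketenes, the reaction energy in electronic energy between the reactant and the product, each at its lowest located minimum at ωB97M-V/def2-TZVP//B3LYP-D3(BJ)/def2-SVP in the gas phase on the Z-alkene path, -7.2 kcal/mol, is lower than that on the E-alkene path, -4.0 kcal/mol. A last comparison comes from the method used for the geometries: the barrier in electronic energy above the reactant at its lowest located minimum at B3LYP-D3(BJ)/def2-SVP in the gas phase on the E-alkene path, 23.4 kcal/mol, is lower than that on the Z-alkene path, 33.4 kcal/mol.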